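Let me read the drawing before anything else. The step is `[CH:4]#[N+:3][CH2-:2].COC[C:7]#[CH:1]>>COC[C:7]1=[CH:1][CH:4]=[N:3][CH2:2]1`. I start with the left-hand molecule, `[CH:4]#[N+:3][CH2-:2]`. It is a chain of three heavy atoms. C4 sits at one end and carries a single hydrogen. N3 stands in the middle with the positive formal charge, triply bonded to C4. C2 sits at the other end as a methylene carbon with the negative formal charge. Now the second molecule, `COC[C:7]#[CH:1]`. C1 is the terminal alkyne carbon and carries one hydrogen. C7 is the inner alkyne carbon. Next to C7 stands a methylene carbon, and that carbon holds the methoxy group, so the ether oxygen sits two bonds away from C7.

The step drawn here, read from left to right, is a 1,3-dipolar cycloaddition of a nitrile ylide to an alkyne.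

The product is `COC[C:7]1=[CH:1][CH:4]=[N:3][CH2:2]1`. I count its ring: five atoms. Two bonds form, C4-C1 and C2-C7. C1-C7 and N3-C4 are each drawn triple on the left and double on the right. The formal charges on N3 and C2 are gone in the drawn product. C4 keeps its hydrogen, C1 keeps its hydrogen, and the methoxymethyl side chain stays on C7. I settle what to watch: C1, C4, C2 and C7 are the four carbons that gain new partners.

That is all the drawing gives me. Now I need numbers. Unless something else is named, an energy here is an electronic energy at B3LYP-D3(BJ)/def2-SVP in the gas phase and a barrier is counted from the complex of the two partners. Bond orders are Wiberg bond orders in the IAO basis. The path has a single stage.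

Where does the transition state lie? The transition state comes at 26% of the stretch of the path in which the bonds change. How far have the bond changes come there? Judged by how far the bond changes have come at the transition state, 20% on average (under 40% early, over 60% late), the transition state is early; the per cent of the stretch says where it lies on the way, which is another measure. How high is the barrier? The calculation gives a barrier that comes to 9.6 kcal/mol above the complex of the two partners, in electronic energy at B3LYP-D3(BJ)/def2-SVP in the gas phase. Beside it stands a barrier that comes to 11.3 kcal/mol above the complex of the two partners, in electronic energy at ωB97M-V/def2-TZVP//B3LYP-D3(BJ)/def2-SVP in the gas phase.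

I look at C4-C1 and C2-C7 now. Once 48% of the stretch of the path in which the bonds change lies behind, the electronic energy at B3LYP-D3(BJ)/def2-SVP in the gas phase has come to 0.7 kcal/mol above the complex of the two partners; C4-C1 measures 2.14 Å (bond order 0.54), C2-C7 measures 2.26 Å (0.49).

I keep my eye on the same two bonds, C4-C1 and C2-C7. Once 98% of that stretch lies behind, the energy has come to -73.6 kcal/mol; C4-C1 measures 1.55 Å (bond order 1.05), C2-C7 measures 1.65 Å (0.95). From the point at 98% of that stretch the energy has 15.8 kcal/mol yet to fall to the minimum at the product end of the path. The calculation finds a reaction energy that comes to -89.4 kcal/mol between the minima at the two ends of the path, in electronic energy at B3LYP-D3(BJ)/def2-SVP in the gas phase.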